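`[C@H:4]1([OH:2])[C@H:9]([O:3]S(=O)(O)=O)[C@H:5]([C@@H:1]([O:7][C@@H:11]1[C:8](O)=O)[O:6]c1c(cc(c2c(cc(-c3ccc(O)cc3)oc12)=O)O)O)[OH:10]`

The part that moves is the sugar ring C11-C4-C9-C5-C1-O7, closed by the bond O7-C11, in this flavone derivative: `[C@H:4]1([OH:2])[C@H:9]([O:3]S(=O)(O)=O)[C@H:5]([C@@H:1]([O:7][C@@H:11]1[C:8](O)=O)[O:6]c1c(cc(c2c(cc(-c3ccc(O)cc3)oc12)=O)O)O)[OH:10]`. Carbon C1 bears O6, which ties the ring to the flavone; C5 and C4 bear the hydroxyl groups O10 and O2, C9 bears the sulfate through O3, and C11 bears the carboxylic acid C8. The oxygens O2, O3 and O10 sit on the adjacent carbons C4, C9 and C5. No bond forms or breaks: this is a tetrahydropyran ring passing out of its chair. In the chair, C8 on C11 is equatorial, O2 on C4 is equatorial, O3 on C9 is equatorial, O10 on C5 is equatorial and O6 on C1 is equatorial. The two minima are a chair and a boat-like form. Behind the geometries and energies stands OrbMol v2, a neural network potential.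

The forecaster began from the chair, which was free of axial crowding, and reasoned that leaving it had to pay for eclipsing along the ring bonds, a cost made worse in a sugar ring, where neighbouring polar bonds are forced toward each other. The barrier was placed at a half-chair-like passage in which C4, C9 and C5 were pressed toward coplanarity while O2, O3 and O10 passed close to one another. The end form was judged to lie above the chair, though by less than the usual penalty for a pure ring, as the hydroxyl groups O2 and O10 could keep or reorganise their hydrogen-bond chains in the gas phase. Once the ring twisted, the forecaster reasoned, the sulfate on C9 and the carboxylic acid C8 on C11 could approach each other across the ring and recover some energy through a strong hydrogen bond. The aryl oxygen O6 on C1 was also credited with some stabilisation from ring oxygen O7 as it tilted toward axial. Against this stood added crowding of the flavone group and the sulfate, along with the loss of good hydrogen bonds already present in the chair. The forecaster therefore committed to a moderate uphill step, with a barrier well above it.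

The calculation then followed the ring along this path. The potential was fitted to ωB97M-V in def2-TZVPD. The total pucker of the ring is 0.58 Å in the chair, 0.55 Å in the transition state and 0.69 Å in the boat-like form. The zero is the starting minimum, with gas-phase electronic energy. Leaving the chair, the ring makes a climb of 6.4 kcal/mol to the saddle point. The path started from a single starting conformer. The guess for the barrier, 10.5 kcal/mol, ended up 4.1 kcal/mol too high. The second minimum sits 4.5 kcal/mol above the first. The forecast of 5.0 kcal/mol for the end minus the start came out 0.5 kcal/mol too high. The boat-like form holds the ring behind a barrier of 1.9 kcal/mol for the way back. The step ends short of the other chair, which was not calculated.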